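`FC(F)(F)C[C:4](CC(F)(F)F)=[O+:7][O-:8].COCC[OH:3]`

Each of the two methylene groups next to C4 carries a trifluoromethyl group, and the two arms are identical as drawn. C4 has no hydrogen: its neighbours are those two methylene carbons and O7, to which it is double-bonded. O7 bears a positive formal charge and is joined to O8, which bears a negative one. On the other partner, O3 carries H3 and a two-carbon chain that ends in a methoxy group; the ether oxygen of that chain has no label and keeps its bonds as drawn.

The reaction as drawn is `FC(F)(F)C[C:4](CC(F)(F)F)=[O+:7][O-:8].COCC[OH:3]>>COCC[O:3][C:4](CC(F)(F)F)(CC(F)(F)F)[O:7][OH:8]`.

The step drawn here, read from left to right, is an addition of the O-H bond of a single water or alcohol molecule across a carbonyl oxide, computed in the gas phase.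

Reading across the arrow, C4-O3 forms, O8-H3 forms and O3-H3 breaks, while C4-O7 drops to a single bond. The new C4-O3 link joins the two molecules into one. H3 moves from O3 to O8, and O7 and O8 both lose their formal charges. In the drawn product, C4 has four single bonds: to O3, to O7 and to the two methylene carbons.

The path comes next. The setting, unless another is named: electronic energy, B3LYP-D3(BJ)/def2-SVP, the gas phase, with a barrier measured from the complex of the two partners. The bond orders are of Wiberg's kind, in the IAO basis. The atoms to watch are C4, O3, O8 and H3. 24% into the stretch of the path in which the bonds change, the electronic energy at B3LYP-D3(BJ)/def2-SVP in the gas phase stands at 9.8 kcal/mol above the complex of the two partners; C4-O3 is 2.14 Å long (bond order 0.22), O8-H3 is 1.53 Å long (0.22), O3-H3 is 1.03 Å long (0.66).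

Where does the transition state lie? The transition state comes at 36% of the stretch of the path in which the bonds change.

How high does it stand? The climb comes out as a 10.6 kcal/mol barrier at B3LYP-D3(BJ)/def2-SVP in the gas phase, in electronic energy, above the complex of the two partners. Beside it stands a 10.9 kcal/mol barrier at ωB97M-V/def2-TZVP//B3LYP-D3(BJ)/def2-SVP in the gas phase, in electronic energy, above the complex of the two partners.

How far have the three forming and breaking bonds come there? Early or late is judged here by the bond orders: on average the three forming and breaking bonds have come 29% of their way at the transition state (early under 40%, late over 60%), which makes it early; the place on the way, in per cent of the stretch, is a second measure.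

Which of O8-H3 and O3-H3 has come further at that point? At the transition state, O8-H3 and O3-H3 are about equally far along.

Do the bonds change together or one after the other? Along the path O8-H3 and O3-H3 change together. The path runs in one stage. Bond by bond, C4-O3 has made half of its change by 46% of the stretch of the path in which the bonds change, O8-H3 has made half of its change by 43% of that stretch, and O3-H3 has made half of its change by 44% of that stretch.

The same four atoms, C4, O3, O8 and H3, come up once more. 95% into the stretch of the path in which the bonds change, the electronic energy at B3LYP-D3(BJ)/def2-SVP in the gas phase stands at 18.7 kcal/mol below the complex of the two partners; C4-O3 is 1.47 Å long (bond order 0.91), O8-H3 is 0.98 Å long (0.79), O3-H3 is 1.77 Å long (0.08). The point at 95% of that stretch is not the path's end: its energy stands 6.3 kcal/mol above the minimum at the product end of the path. For the step as a whole, the calculation has a -25.0 kcal/mol reaction energy at B3LYP-D3(BJ)/def2-SVP in the gas phase, in electronic energy, between the minima at the two ends of the path.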